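Two carbonyl groups, a tert-butoxy group and a trifluoromethyl group sit on the five-membered ring of `CC(C)(C)O[C:5]1=[C:6](C(F)(F)F)[O:7][C:10](=[O:8])[C:2]1=[O:4]`. The tert-butoxy group is on C5 and the trifluoromethyl group is on C6, and these two carbons share the ring's carbon-carbon double bond. O7 links C6 to C10, which carries O8 as its carbonyl oxygen. C10 is also bonded to C2, the carbonyl carbon that carries O4, and C2 closes the ring at C5.

The step as drawn is `CC(C)(C)O[C:5]1=[C:6](C(F)(F)F)[O:7][C:10](=[O:8])[C:2]1=[O:4]>>CC(C)(C)O[C:5]([C:6](C(F)(F)F)=[O:7])=[C:2]=[O:4].[C-:10]#[O+:8]`. The step drawn here, read from left to right, is a loss of carbon monoxide from a furan-2,3-dione to an alpha-oxoketene. Two bonds break, O7-C10 and C10-C2, and C10 leaves with O8. On the right of the drawing, O7-C6 rises to a double bond, C2-C5 rises to a double bond, C10-O8 rises to a triple bond and C5-C6 drops to a single bond. Throughout, by bond order is meant the Wiberg bond order in the IAO basis.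

From the structures alone, the forecaster expected C10-C2 to lengthen first. The forecaster reasoned that this single bond between two carbonyl carbons was already weak. It argued that O7-C10 would keep ester-like double-bond character and would give way only as carbon monoxide detached. The forecaster pictured both changes in one stage, through a single transition state and with no intermediate. The forecaster reasoned that bond breaking would dominate and that the step would not be strongly exothermic. It concluded that the transition state would lie past the midpoint, with C10-C2 largely broken and O7-C10 well stretched. The forecaster inferred the barrier from the heating that cyclic diones of this sort were expected to need. It argued that the tert-butoxy group on C5 would lower that barrier a little as a donor.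

The path can now be followed from the reactant end. The level is B3LYP-D3(BJ)/def2-SVP in the gas phase and the energies are given in electronic energy, unless something else is named; a barrier is counted from the minimum at the reactant end of the path.

Where does the transition state lie? The transition state lies at 51% of the stretch of the path in which the bonds change. The bonds to read there are O7-C10 and C10-C2: 51% into the stretch of the path in which the bonds change, the electronic energy at B3LYP-D3(BJ)/def2-SVP in the gas phase stands at 29.9 kcal/mol above the minimum at the reactant end of the path; O7-C10 is 2.17 Å long (bond order 0.18), C10-C2 is 2.08 Å long (0.35). The climb to that point amounts to a barrier in electronic energy above the minimum at the reactant end of the path at B3LYP-D3(BJ)/def2-SVP in the gas phase that comes to 29.9 kcal/mol. Beside it stands a barrier in electronic energy above the minimum at the reactant end of the path at ωB97M-V/def2-TZVP//B3LYP-D3(BJ)/def2-SVP in the gas phase that comes to 29.9 kcal/mol. For the height of the climb, the blind forecast of 31.0 kcal/mol for the barrier in electronic energy above the minimum at the reactant end of the path at B3LYP-D3(BJ)/def2-SVP in the gas phase came out 1.1 kcal/mol too high, which counts as a hit. Turning to the position along the path, the blind forecast that the transition state would be late holds: judged by how far the bond changes have come, the transition state is late.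

Do O7-C10 and C10-C2 change together or one after the other? The forecast that C10-C2 would change before O7-C10 along the path does not hold: along the path O7-C10 changes before C10-C2. In numbers, O7-C10 is half changed at 21% of the stretch of the path in which the bonds change, and C10-C2 is half changed at 45% of that stretch. At the transition state, C10-C2 is less advanced than O7-C10. The blind forecast that the path would run in one stage holds: the path has a single stage.

Then O7-C10 and C10-C2 can be read once more: 100% into the stretch of the path in which the bonds change, the electronic energy at B3LYP-D3(BJ)/def2-SVP in the gas phase stands at 26.1 kcal/mol above the minimum at the reactant end of the path; O7-C10 is 2.54 Å long (bond order 0.06), C10-C2 is 2.69 Å long (0.05). The point at 100% of that stretch is not the path's end: its energy stands 5.4 kcal/mol above the minimum at the product end of the path. The step has a reaction energy of 20.7 kcal/mol in electronic energy between the minima at the two ends of the path at B3LYP-D3(BJ)/def2-SVP in the gas phase.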